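How high is the barrier of the step `Cc1cc(-c2cccc(Cl)c2)c[n:2][c:6]1[N:7]=[N+:1]=[N-:3]>>Cc1cc(-c2cccc(Cl)c2)c[n:2]2[c:6]1[n:7][n:1][n:3]2`, and where on the path does its transition state lie?

On seeing the structures the forecaster thought that the azide would have to bend from its linear arrangement to bring N3 to N2. The step drawn here, read from left to right, is an azide-tetrazole ring closure. As drawn, N2 is the nitrogen of the pyridine ring and C6 is the ring carbon beside it. C6 carries the azide chain N7, N1, N3, with N3 at the free end. The ring carbon next to C6 on its other side bears a methyl group, and the ring carbon opposite C6 bears a chlorophenyl group. One bond forms, N2-N3, and no bond is drawn as breaking. The product has a five-membered ring fused to the six-membered ring.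

The forecaster expected the methyl group to push the azide toward N2 at small cost. Its mild donation should raise the availability of the lone pair on N2 and should slightly ease the closure. The chlorophenyl group should slightly deplete the electron density on N2 and should work the other way, though weakly. The forecaster concluded that the barrier would lie close to that of a plain azidopyridine closing onto its ring nitrogen. Bending the azide and partly disturbing the pyridine ring should make up most of the cost, and the gain from the new ring should come only behind the transition state. The forecaster reasoned that N2-N3 would be somewhat less than halfway along in distance at the transition state and that the azide would be strongly bent by then. The forecaster judged that the transition state would be central.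

Now to the calculation, beginning with the geometry of the forming bond. The finished ring has an N2-N3 distance of 1.35 Å at the product end of the path. The saddle point of the closure carries a single imaginary frequency of 259i cm-1, and the optimised structure there has an N2-N3 distance of 1.99 Å at the transition state. The forecast of 1.96 Å for N2-N3 turned out 0.03 Å too short, which counts as a hit.

The next question is how far the bonding has moved at that point. By bond order is meant the Wiberg bond order in the IAO basis, by charge the IAO charge, at B3LYP-D3(BJ)/def2-SVP. At the saddle point the calculation has a bond order of 0.44 for N2-N3 at the transition state, a bond order of 1.18 for C6-N7 and a bond order of 2.09 for N1-N3. N2-N3 has covered 36% of the way to its product bond order. Along the path the bonds change in one stage. On the position of the saddle point: the blind forecast that the transition state would be central does not hold: the saddle point is early.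

That leaves the energies of the closure. For these, unless something else is named, an energy here is an electronic energy at ωB97M-V/def2-TZVP on geometries from B3LYP-D3(BJ)/def2-SVP in the gas phase and a barrier is counted from the reactant at its lowest located minimum. Over the whole step the calculation arrives at a -5.3 kcal/mol reaction energy in electronic energy between the reactant and the product, each at its lowest located minimum at ωB97M-V/def2-TZVP//B3LYP-D3(BJ)/def2-SVP in the gas phase.

How far do continuum surroundings move the climb? First, going from the gas phase to a conductor-like polarizable continuum model of toluene at B3LYP-D3(BJ)/def2-SVP, in electronic energy, moves the barrier, counted from the reactant at its lowest located minimum, by 0.6 kcal/mol: the two values count as about the same. Second, going from the gas phase to the SMD (solvation model based on density) continuum model of toluene at B3LYP-D3(BJ)/def2-SVP, in electronic energy, lowers the barrier, counted from the reactant at its lowest located minimum, by 1.2 kcal/mol. Third, going from the gas phase to a conductor-like polarizable continuum model of acetonitrile at B3LYP-D3(BJ)/def2-SVP, in electronic energy, lowers the barrier, counted from the reactant at its lowest located minimum, by 1.1 kcal/mol. Fourth, going from the gas phase to the SMD (solvation model based on density) continuum model of acetonitrile at B3LYP-D3(BJ)/def2-SVP, in electronic energy, lowers the barrier, counted from the reactant at its lowest located minimum, by 1.9 kcal/mol.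

The last matter is the height of the barrier across the methods. Keeping the structures of the saddle point and of the minima on both sides as B3LYP-D3(BJ)/def2-SVP gave them, the barrier in electronic energy above the reactant at its lowest located minimum in the gas phase is 20.0 kcal/mol at B3LYP-D3(BJ)/def2-SVP, 18.0 kcal/mol at B3LYP/6-31G(d), 17.4 kcal/mol at B3LYP-D3(BJ)/6-31G(d), 20.0 kcal/mol at B3LYP-D3(BJ)/def2-TZVP and 19.7 kcal/mol at ωB97M-V/def2-TZVP. The blind forecast of 22.0 kcal/mol for the barrier in electronic energy above the reactant at its lowest located minimum at ωB97M-V/def2-TZVP//B3LYP-D3(BJ)/def2-SVP in the gas phase turned out 2.3 kcal/mol too high.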